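`C1CC1[N+:2](=[CH2:3])[O-:6].Fc1cccc([C:7]#[CH:1])c1`

Notes for later. Start with the ring in which the bonds change: the reacting atoms C3, N2, O6, C7 and C1 form a ring of five atoms. Here is the reaction as drawn, with the labels: `C1CC1[N+:2](=[CH2:3])[O-:6].Fc1cccc([C:7]#[CH:1])c1>>Fc1cccc([C:7]2=[CH:1][CH2:3][N:2](C3CC3)[O:6]2)c1`. As drawn, from left to right, this step is a 1,3-dipolar cycloaddition of a nitrone to an alkyne.

Read the left side atom by atom. In the first partner N2 carries the cyclopropyl ring, a double bond to the methylene carbon C3 and a single bond to O6; N2 has the formal plus charge and O6 the formal minus charge. So the three-atom chain C3, N2, O6 makes up one side of the ring. In the second partner C7 and C1 share the triple bond: C7 carries the fluorophenyl ring, with the fluorine meta to the alkyne, and C1 carries the hydrogen. That pair makes up the other side.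

Now the right side. C3 is joined to C1 and O6 is joined to C7, so the chain and the pair close into a ring that holds N2 and O6 side by side. Two bonds form, C3-C1 and O6-C7. C3-N2 drops to a single bond. C1-C7 is drawn triple on the left and double on the right. The cyclopropyl ring stays on N2, the fluorophenyl ring on C7. The drawing leaves open where the top of the climb lies and how the two new bonds share the change.

Two conventions for these notes. The bond orders are of Wiberg's kind, in the IAO basis. Unless something else is named, barriers are counted from the complex of the two partners and given in electronic energy, in the gas phase, at B3LYP-D3(BJ)/def2-SVP.

Where on the way does the transition state come? The transition state comes at 35% of the stretch of the path in which the bonds change. The pairs to watch there are C3 with C1 and O6 with C7: once 35% of the stretch of the path in which the bonds change lies behind, the electronic energy at B3LYP-D3(BJ)/def2-SVP in the gas phase has come to 13.9 kcal/mol above the complex of the two partners; C3-C1 measures 2.07 Å (bond order 0.41), O6-C7 measures 2.34 Å (0.22). How high is the climb? It comes out as a barrier of 13.9 kcal/mol at B3LYP-D3(BJ)/def2-SVP in the gas phase, in electronic energy, above the complex of the two partners. Beside that figure goes a barrier of 17.6 kcal/mol at ωB97M-V/def2-TZVP//B3LYP-D3(BJ)/def2-SVP in the gas phase, in electronic energy, above the complex of the two partners.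

How far have the two forming bonds moved at the transition state? At the transition state the two forming bonds stand, on average, at 30% of their change in bond order; under 40% counts as early and over 60% as late, so it is early; the per cent of the stretch measures something else, the place on the way. Which of them has come further there? At the transition state, C3-C1 is further along than O6-C7. And do C3-C1 and O6-C7 change together or one after the other? Along the path O6-C7 lags behind C3-C1. Where along the stretch does each reach the middle of its change? C3-C1 is half changed at 40% of the stretch of the path in which the bonds change, and O6-C7 is half changed at 66% of that stretch. Along the path the bonds change in one stage.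

Now the same two pairs, C3 with C1 and O6 with C7, once more: once 97% of the stretch of the path in which the bonds change lies behind, the electronic energy at B3LYP-D3(BJ)/def2-SVP in the gas phase has come to 27.8 kcal/mol below the complex of the two partners; C3-C1 measures 1.53 Å (bond order 0.99), O6-C7 measures 1.49 Å (0.93). At 97% of that stretch the path is not yet at its end: the energy there lies 13.7 kcal/mol above the minimum at the product end of the path. The step comes with a reaction energy of -41.5 kcal/mol at B3LYP-D3(BJ)/def2-SVP in the gas phase, in electronic energy, between the minima at the two ends of the path.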